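`CC1(C)[C@H](Cl)[C@@H:9]2[C:7](=O)[O:3][C@H:8]1[CH:6]=[CH:5]2`

Bonds C9-C7 and C8-O3 have to break, and none has to be made, in `CC1(C)[C@H](Cl)[C@@H:9]2[C:7](=O)[O:3][C@H:8]1[CH:6]=[CH:5]2>>O=[C:7]=[O:3].CC1(C)[C@H](Cl)[CH:9]=[CH:5][CH:6]=[CH:8]1`: what does this step produce, and what barrier does it have?

The step drawn here, read from left to right, is a retro-Diels-Alder loss of carbon dioxide from the bicyclic adduct of a 2-pyrone and an alkene.

The reactant `CC1(C)[C@@H:8]2[CH:6]=[CH:5][C@@H:9]([C:7](=O)[O:3]2)[C@H]1Cl` is a bicycle whose bridgehead carbons C9 and C8 are linked by three bridges of two atoms each, and each pair of bridges makes up a six-membered ring. One bridge is the ester unit, with C7 bonded to C9, O3 bonded to C8, and a carbonyl oxygen on C7. The second bridge holds the double bond between C5 and C6, with C5 bonded to C9 and C6 bonded to C8. The third is a pair of saturated carbons: the one bearing chlorine and a hydrogen is bonded to C9, and the one bearing two methyl groups is bonded to C8. Each bridgehead carries one hydrogen. With C9-C7 and C8-O3 gone, C7 and O3 leave as carbon dioxide, `O=[C:7]=[O:3]`, in which O3-C7 rises to a double bond. The other six ring carbons make up `CC1(C)[CH:8]=[CH:6][CH:5]=[CH:9][C@H]1Cl`, a cyclohexadiene carrying the chlorine and the two methyl groups. C9-C5 rises to a double bond, C6-C8 rises to a double bond, and C5-C6 drops to a single bond.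

Each barrier stands above the reactant at its lowest located minimum; barriers are told in electronic energy, at B3LYP-D3(BJ)/def2-SVP; every structure stays as optimised in the gas phase; a solvent model changes the energy alone. This step has a barrier of 32.6 kcal/mol in the gas phase and one of 30.5 kcal/mol in a conductor-like polarizable continuum model of acetonitrile; that makes a shift of -2.1 kcal/mol. Across the 400 steps counted in this class, the same change of medium shifts the barrier by -1.8 kcal/mol in the median, and by -2.4 kcal/mol to -0.8 kcal/mol in eight of ten; this step belongs to those counted and lies within that span. Should a further step of the class come up, take 1.8 kcal/mol off the value in the gas phase, and the result estimates that step's barrier in the conductor-like model of acetonitrile; the margin that goes with the estimate is 1.0 kcal/mol (so far does the span reach from its median); the margin is as wide as the shift scatters in the class and says nothing of a model's accuracy; more than half of the median shift is margin here (1.0 kcal/mol of 1.8 kcal/mol): the direction carries to a further step, the size much less so. With this step's own numbers the rule reads 32.6 kcal/mol less 1.8 kcal/mol, or 30.8 kcal/mol; in the conductor-like model of acetonitrile the calculation finds 30.5 kcal/mol, so that 0.3 kcal/mol lies between the two, inside the margin; the barrier in the gas phase, left as it is, lies 2.1 kcal/mol from the value computed in the conductor-like model of acetonitrile. On the same geometries the more reliable ωB97M-V/def2-TZVP gives this step a gas-phase barrier of 39.7 kcal/mol.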